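`FC(F)(F)[C:1]1=[C:6](c2ccccc2Cl)[CH2:8][N:5]=[N:9][CH2:7]1>>FC(F)(F)[C:1]([C:6](c1ccccc1Cl)=[CH2:8])=[CH2:7].[N:5]#[N:9]`

`FC(F)(F)[C:1]1=[C:6](c2ncco2)[CH2:8][N:5]=[N:9][CH2:7]1>>FC(F)(F)[C:1]([C:6](c1ncco1)=[CH2:8])=[CH2:7].[N:5]#[N:9]`

Taken from left to right as drawn, each of the two reactions is a retro-Diels-Alder loss of dinitrogen from a 3,6-dihydropyridazine to a diene.

Both reactions share one frame. In each, the left-hand side is a single molecule, a six-membered ring running C1, C6, C8, N5, N9, C7 and back to C1, with a trifluoromethyl group on C1, a double bond between C1 and C6 and another between N5 and N9. In each, the right-hand side holds two molecules: an open-chain diene with C7 and C8 as its methylene ends, and dinitrogen, made up of N5 and N9. Two bonds of the ring break, C8-N5 and C7-N9, and the ring is gone. Of the bonds that remain, C8-C6 and C1-C7 each rise to a double bond, N9-N5 rises to a triple bond, and C6-C1 drops to a single bond. The one group that is changed stands on C6: a 2-chlorophenyl group in the 2-chlorophenyl member, an oxazol-2-yl group in the oxazol-2-yl member. It is bonded directly to an atom whose bonds change. On the left-hand side C6 is next to C8, which carries the broken bond to N5, while C7, at the other broken bond, lies further off across C1. On the right-hand side the group stands on C6, an inner carbon of the diene, next to the methylene end C8 and to C1, and dinitrogen has no part of it.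

Both reaction energies are defined alike: the difference between the separate, relaxed molecules of the two sides, with the left-hand side subtracted; structures are not part of the comparison: reactants and products are those of B3LYP-D3(BJ)/def2-SVP, and so are the harmonic frequencies; a difference of 1.0 kcal/mol or less is too close to call; above that, the lower reaction energy is the more negative or less positive one; what is compared throughout is the reaction energy at B3LYP-D3(BJ)/def2-SVP in the gas phase; in the free energies the temperature is 298.15 K and each molecule is an ideal gas at 1 atm; both reactions split one molecule into two; the entropy gained with the new free motion enters only the free energy, with a minus sign.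

The 2-chlorophenyl member has a reaction energy of -28.7 kcal/mol in electronic energy, the oxazol-2-yl member one of -27.4 kcal/mol; the two differ by 1.3 kcal/mol, with the 2-chlorophenyl member the lower.

The reaction energies in free energy are -43.7 kcal/mol (the 2-chlorophenyl member) and -42.4 kcal/mol (the oxazol-2-yl member): the 2-chlorophenyl member is lower in reaction energy by 1.3 kcal/mol.

Subtracting the 2-chlorophenyl member's reaction energy from the oxazol-2-yl member's gives the energy of a formal exchange: the oxazol-2-yl member's reaction forwards, the 2-chlorophenyl member's backwards.

The 2-chlorophenyl member's reaction energy shifts by -15.0 kcal/mol between electronic energy and free energy; the oxazol-2-yl member's shifts by -15.0 kcal/mol: the difference stays at +1.3 kcal/mol, the same to the tenth.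

Within the class (315 counted pairs from 253 reactions), a pair's difference changes by a median of 0.4 kcal/mol, against 14.8 kcal/mol for a reaction energy alone, both as sizes; in eight pairs out of ten the change is 0.8 kcal/mol or less; 240 pairs can be ranked in electronic energy, and in free energy the ranking is unchanged in 216, reversed in none and lost, as too close, in 24; this pair was itself counted for the class.

In the case of one more pair from this class, no correction is applied: the difference in electronic energy is taken over in free energy, and eight times out of ten that misses by 0.8 kcal/mol or less; the lower member stays the lower in 216 of 240 pairs that can be ranked; one reaction energy alone shifts by 14.8 kcal/mol in the median, at least double the 0.4 kcal/mol of a difference; the counts compare one setting with the other and give no verdict on the harmonic treatment.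

In this pair the difference is the same to the tenth at both settings, within the rule's 0.8 kcal/mol; in electronic energy as in free energy, the lower reaction energy belongs to the 2-chlorophenyl member.

How often such an estimate holds was counted on some computed cases of the class; for further cases it may hold less often.

The electronic reaction energies are better taken from ωB97M-V/def2-TZVP, which on the same geometries gives -35.2 kcal/mol for the 2-chlorophenyl member and -35.0 kcal/mol for the oxazol-2-yl member. By those values the two reaction energies are too close to rank. In free energy, by the same corrections as above, they become -50.2 kcal/mol for the 2-chlorophenyl member and -50.0 kcal/mol for the oxazol-2-yl member, so there the two reaction energies are too close to rank.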